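`C[C:9](=[O:10])[C:2](C1OCCO1)=[C:7]=[O:4].[CH:3]#[CH:5]`

Which bonds must be made and which broken to link O10 to C3 and C7 to C5? Read them off the reaction as drawn: `C[C:9](=[O:10])[C:2](C1OCCO1)=[C:7]=[O:4].[CH:3]#[CH:5]>>C[c:9]1[o:10][cH:3][cH:5][c:7](=[O:4])[c:2]1C1OCCO1`. As drawn, from left to right, this step is a [4+2] cycloaddition of an alpha-oxoketene with an alkyne to a 4H-pyran-4-one. What do you have on the left? First comes the alpha-oxoketene `C[C:9](=[O:10])[C:2](=[C:7]=[O:4])C1OCCO1`, in which C2 is double-bonded to C7 and C7 is double-bonded to O4. C2 also carries an acetyl group, whose carbonyl carbon is C9 and whose oxygen is O10, and a dioxolane ring, attached through the ring carbon between its two oxygens. Its partner is acetylene, `[CH:3]#[CH:5]`, with one hydrogen on each of C3 and C5. And on the right? There you find `C[c:9]1[o:10][cH:3][cH:5][c:7](=[O:4])[c:2]1C1OCCO1`, with a six-membered ring made up of O10, C3, C5, C7, C2 and C9. Two bonds are new: O10-C3 and C7-C5. Which are gone? As drawn, no bond breaks outright, but O10-C9 drops to a single bond, C2-C7 drops to a single bond and C3-C5 goes from a triple to a double bond, while C9-C2 rises to a double bond. What sits at the reacting atoms? O10 is bonded to C9 alone, C7 is the middle carbon of the ketene with C2 and O4 as its neighbours, and C3 and C5 each carry a hydrogen. One set of geometries, optimised at B3LYP-D3(BJ)/def2-SVP, serves both levels; the comparison is of electronic energies in the gas phase; a reaction energy is the difference between the separate, relaxed molecules of the two sides. At B3LYP-D3(BJ)/def2-SVP this step's reaction energy is -65.2 kcal/mol; at B3LYP-D3(BJ)/def2-TZVP it is -57.0 kcal/mol: a shift of +8.2 kcal/mol. In this class, with 277 steps counted, the median shift is +7.7 kcal/mol and eight of ten fall between +7.0 kcal/mol and +8.8 kcal/mol; this step is among those counted and lies inside that span. As to a further step of the class, the class's rule gives that step's reaction energy at B3LYP-D3(BJ)/def2-TZVP as the one at B3LYP-D3(BJ)/def2-SVP plus 7.7 kcal/mol, give or take 1.1 kcal/mol, that span's farthest reach from its median; the margin is on the shift between the two levels alone, not on how accurate either level is. For this step the rule yields -65.2 kcal/mol plus 7.7 kcal/mol, that is -57.5 kcal/mol; at B3LYP-D3(BJ)/def2-TZVP the calculation gives -57.0 kcal/mol; the difference, 0.5 kcal/mol, is inside the margin.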